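The reactant end of the path holds two partners, the sulfine `CC(C)/[CH:7]=[S+:2]/[O-:9]` and the alkene `CC(=O)[C:8](C)=[CH2:4]`. The step as drawn runs `CC(C)/[CH:7]=[S+:2]/[O-:9].CC(=O)[C:8](C)=[CH2:4]>>CC(=O)[C@:8]1(C)[O:9][S:2][C@@H:7](C(C)C)[CH2:4]1`. The step drawn here, read from left to right, is a 1,3-dipolar cycloaddition of a sulfine (a thiocarbonyl oxide) to an alkene.

In the sulfine, C7 carries an isopropyl group and one hydrogen and is double-bonded to S2; S2 bears a positive formal charge and is joined to O9, which bears a negative formal charge. These three atoms make up the dipole, with S2 as its middle atom. In the alkene, the methylene end C4 is double-bonded to C8, and C8 carries a methyl group and an acetyl group. Two bonds form: C7-C4 joins one end of the dipole to the methylene end, and O9-C8 joins the other end of the dipole to the substituted carbon. The product is a ring of five atoms, O9, S2, C7, C4 and C8, in which S2 and O9 carry no formal charge, the acetyl group stays on C8 outside the ring, and C7 keeps its isopropyl group. C7-S2 drops to a single bond, and C4-C8 drops to a single bond. The transition state of this step is exo, with acetyl as the reference group on the alkene, and s-cis, with the oxygen of the carbonyl group on C8 on the same side of its bond to C8 as the double bond C4-C8.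

Three matters remain open: the height of the climb, the place of the transition state on the path, and the order of the two bond changes. Barriers are counted from the complex of the two partners; unless something else is named they are given in electronic energy, in the gas phase, at B3LYP-D3(BJ)/def2-SVP. By bond order is meant the Wiberg bond order in the IAO basis.

How high does the path climb? The calculation gives a 12.6 kcal/mol barrier in electronic energy above the complex of the two partners at B3LYP-D3(BJ)/def2-SVP in the gas phase. Beside it stands a 19.9 kcal/mol barrier in electronic energy above the complex of the two partners at ωB97M-V/def2-TZVP//B3LYP-D3(BJ)/def2-SVP in the gas phase.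

Where does the transition state lie? The transition state comes at 38% of the stretch of the path in which the bonds change. Judged by how far the bond changes have come, the transition state is early.

Do C7-C4 and O9-C8 change together, or one after the other? Along the path C7-C4 changes before O9-C8. Along the path the bonds change in one stage.

The atoms to look at next are C7 and C4, and O9 and C8. 48% into the stretch of the path in which the bonds change, the electronic energy at B3LYP-D3(BJ)/def2-SVP in the gas phase stands at 10.6 kcal/mol above the complex of the two partners; C7-C4 is 1.91 Å long (bond order 0.65), O9-C8 is 2.34 Å long (0.29). The same two bonds, C7-C4 and O9-C8, are then read once again. 100% into that stretch the energy stands at -25.0 kcal/mol; C7-C4 is 1.54 Å long (bond order 0.99), O9-C8 is 1.58 Å long (0.84). The point at 100% of that stretch is not the path's end: its energy stands 10.7 kcal/mol above the minimum at the product end of the path. The step carries a reaction energy of -35.7 kcal/mol in electronic energy between the minima at the two ends of the path at B3LYP-D3(BJ)/def2-SVP in the gas phase. Oxidised sulfur needs a larger basis than def2-SVP. B3LYP-D3(BJ)/def2-SVP puts this step's reaction energy too low: on the same geometries ωB97M-V/def2-TZVP gives -31.7 kcal/mol.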